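`COCC[C:5](=[O:8])[CH2:7][Si:9](C)(C)C>>COCC[C:5]([O:8][Si:9](C)(C)C)=[CH2:7]`

`C[Si:9](C)(C)[CH2:7][C:5](Cc1ncco1)=[O:8]>>C[Si:9](C)(C)[O:8][C:5](Cc1ncco1)=[CH2:7]`

Taken from left to right as drawn, the one reaction is a 1,3-shift of a silyl group from carbon to oxygen and so is the other.

The single change between the two structures is one group: a methoxymethyl group in the methoxymethyl member, an oxazol-2-yl group in the oxazol-2-yl member. The left-hand side of each reaction is a ketone, with C5 double-bonded to O8 and the methylene carbon C7 between C5 and the trimethylsilyl silicon Si9. The right-hand side of each is a silyl enol ether, with a methylene end at C7. Both reactions have the same bond changes. The Si9-O8 bond forms and the Si9-C7 bond is lost. C5-O8 drops to a single bond, and C7-C5 rises to a double bond. The changed group is bonded to none of the four atoms C5, C7, O8 and Si9. On both sides of both reactions, a methylene carbon links it to C5, which places it one carbon away from the atoms whose bonds change. The oxazol-2-yl group is a five-membered ring, joined to that methylene through the ring carbon between its nitrogen and its oxygen. The methoxymethyl group is joined through its own methylene carbon, which carries the methoxy oxygen.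

Lower means more negative or less positive, and a lower member is named only where the two differ by more than 1.0 kcal/mol; the same structures, those optimised at B3LYP-D3(BJ)/def2-SVP, are used at both levels; either member's reaction energy is a difference between the reactant and the product, each at its lowest located minimum: right-hand side less left-hand side; the reaction energies compared are electronic ones, for the gas phase.

At B3LYP/def2-SVP the methoxymethyl member shows a reaction energy of -5.3 kcal/mol, the oxazol-2-yl member one of -7.4 kcal/mol, so that the oxazol-2-yl member lies 2.1 kcal/mol lower.

At B3LYP-D3(BJ)/def2-SVP the reaction energy of the methoxymethyl member is -2.9 kcal/mol and that of the oxazol-2-yl member -7.2 kcal/mol; the oxazol-2-yl member's reaction energy is the lower of the two, by 4.3 kcal/mol.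

Subtracting the methoxymethyl member's reaction energy from the oxazol-2-yl member's gives the energy of a formal exchange: the oxazol-2-yl member's reaction forwards, the methoxymethyl member's backwards.

The shifts from B3LYP/def2-SVP to B3LYP-D3(BJ)/def2-SVP are +2.4 kcal/mol (the methoxymethyl member) and +0.2 kcal/mol (the oxazol-2-yl member); with its sign, the difference is -2.1 kcal/mol before and -4.3 kcal/mol after the change, 2.2 kcal/mol apart.

The count for this class covers 196 pairs built from 185 reactions: 0.6 kcal/mol is the median size of a difference's change, 1.4 kcal/mol that of a reaction energy's shift; in eight pairs out of ten the change is 1.4 kcal/mol or less; 156 pairs can be ranked at B3LYP/def2-SVP, and at B3LYP-D3(BJ)/def2-SVP the ranking is unchanged in 135, reversed in none and lost, as too close, in 21; this pair is part of that count.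

For a pair of the class that was not counted, take the difference at B3LYP-D3(BJ)/def2-SVP to be its value at B3LYP/def2-SVP: within 1.4 kcal/mol of that value eight times out of ten; the ranking is kept in 135 of 156 ranked pairs; the 0.6 kcal/mol of a difference compares with 1.4 kcal/mol for a reaction energy on its own: at least double; the 1.4 kcal/mol reflects how the differences scatter, not how accurate either level is.

This pair's own difference changes by 2.2 kcal/mol between the two settings, outside the rule's 1.4 kcal/mol; and the oxazol-2-yl member keeps the lower reaction energy from B3LYP/def2-SVP to B3LYP-D3(BJ)/def2-SVP.

How often such an estimate holds was counted on some computed cases of the class; for further cases it may hold less often.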